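The acetyl member is `CC(=O)c1cc(C)[c:9]([N:7]=[N+:6]=[N-:4])[n:1]c1>>CC(=O)c1cc(C)[c:9]2[n:1](c1)[n:4][n:6][n:7]2`, and the ethoxy member is `CCOc1cc(C)[c:9]([N:7]=[N+:6]=[N-:4])[n:1]c1>>CCOc1cc(C)[c:9]2[n:1](c1)[n:4][n:6][n:7]2`. Read from left to right, both reactions drawn here are of one class: each is an azide-tetrazole ring closure.

The single change between the two structures is the group on one ring carbon: the acetyl member carries an acetyl group there, bound through its carbonyl carbon, and the ethoxy member carries an ethoxy group, bound through its oxygen. Each reactant is a pyridine ring with two other substituents: an azide group on C9, the ring carbon bonded to the ring nitrogen N1, and a methyl group on the ring carbon at the other side of C9. The azide chain runs from C9 through N7 and N6 to the terminal nitrogen N4. In both members the bond N1-N4 forms, and no bond breaks as drawn. The changed group stands on neither C9 nor N1, nor on an atom bonded to either: its ring carbon is para to C9 and is separated from N1 by one unsubstituted ring carbon. Each product is a fused bicyclic molecule, in which a five-membered tetrazole ring of C9, N1, N4, N6 and N7 shares C9 and N1 with the six-membered ring. That six-membered ring keeps the methyl group and the acetyl or ethoxy group.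

Both kinds of energy rest on the geometries computed at B3LYP-D3(BJ)/def2-SVP, and the harmonic frequencies are computed there too; no lower barrier is named where the two lie within 1.0 kcal/mol; the level and the medium stay the same throughout: B3LYP-D3(BJ)/def2-SVP, in the gas phase; a barrier means, for both members, the height above the reactant at its lowest located minimum; a free energy here means 298.15 K and an ideal gas at 1 atm for every molecule. The acetyl member's barrier stands at 20.0 kcal/mol and the ethoxy member's at 21.1 kcal/mol in electronic energy; between the two lies a gap of 1.1 kcal/mol, the acetyl member being the lower. For the acetyl member the barrier in free energy is 20.2 kcal/mol, for the ethoxy member it is 21.5 kcal/mol; between the two lies a gap of 1.3 kcal/mol, the acetyl member being the lower. Between electronic energy and free energy the two barriers move by +0.2 kcal/mol (the acetyl member) and +0.4 kcal/mol (the ethoxy member); with its sign, as the ethoxy member's barrier less the acetyl member's, the gap reads +1.1 kcal/mol and then +1.3 kcal/mol: a move of 0.2 kcal/mol. With 461 pairs of 406 reactions of this class counted, by size, the median move is 0.3 kcal/mol for a barrier and 0.1 kcal/mol for a gap, and eight gaps of ten move by 0.3 kcal/mol or less; of the 87 pairs whose gap is called in electronic energy, the order in free energy is the same in 84, the reverse in none and too close to call in 3; this pair is among those counted. With a further pair of the class in view, the gap in free energy is estimated as the gap in electronic energy, plus or minus 0.3 kcal/mol in eight cases of ten; against a gap's 0.1 kcal/mol, a barrier's own median move is 0.3 kcal/mol: twice as much or more; how true the harmonic treatment is lies outside these numbers. The gap of this pair moves by 0.2 kcal/mol, which lies within the 0.3 kcal/mol that covers eight cases of ten; and the order stands: the lower barrier is the acetyl member's in electronic energy and in free energy.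

How often such an estimate holds was counted on some computed cases of the class; for further cases it may hold less often.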